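The step as drawn runs `CCOC(=O)/[C:9]([CH:1]=[CH2:4])=[CH:5]/[CH:2]=[C:8]=O>>CCOC(=O)[C:9]1=[CH:1][CH2:4][C:8](=O)[CH:2]=[CH:5]1`. On the left, C9 carries the ester group and also C1, the inner carbon of a terminal alkene whose methylene end is C4. A double bond joins C9 to C5, a single bond joins C5 to C2, and C2 is double-bonded to C8, the central carbon of a ketene unit that holds the oxygen. Each of C1, C5 and C2 carries one hydrogen. So the open chain runs C4, C1, C9, C5, C2, C8, and its two ends are the methylene carbon and the ketene carbon. The carbonyl carbon and the ethyl group of the ester take part in none of the bond changes.

On the right, the product holds a six-membered ring. Going round it one meets C9, C1, C4, C8, C2 and C5, with the ester group still on C9 and the oxygen still on C8. One bond forms, C8-C4, and none breaks. C2-C5 rises to a double bond and C9-C1 rises to a double bond. C8-C2 drops to a single bond, C5-C9 drops to a single bond and C1-C4 drops to a single bond. As drawn, from left to right, this step is a six-electron ring closure of a dienylketene to a cyclohexa-2,4-dienone.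

The new bond C8-C4 is the one to watch along the path. By bond order is meant the Wiberg bond order in the IAO basis, by charge the IAO charge. Unless something else is named, an energy here is an electronic energy at B3LYP-D3(BJ)/def2-SVP in the gas phase, and a barrier is counted from the minimum at the reactant end of the path.

Where on the path does the transition state lie? The transition state comes at 37% of the stretch of the path in which the bonds change. Is that transition state early or late? Judged by how far the bond changes have come, the transition state is early.

How far apart do C8 and C4 stand at the top of the climb, and what bond order joins them? 37% into the stretch of the path in which the bonds change, the electronic energy at B3LYP-D3(BJ)/def2-SVP in the gas phase stands at 5.5 kcal/mol above the minimum at the reactant end of the path; C8-C4 is 2.22 Å long (bond order 0.27).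

How high is the barrier of this step? The path's own barrier is a barrier in electronic energy above the minimum at the reactant end of the path at B3LYP-D3(BJ)/def2-SVP in the gas phase that comes to 5.5 kcal/mol. Beside it stands a barrier in electronic energy above the minimum at the reactant end of the path at ωB97M-V/def2-TZVP//B3LYP-D3(BJ)/def2-SVP in the gas phase that comes to 8.8 kcal/mol.

In how many stages do the bonds change? Along the path the bonds change in one stage. And where does C8-C4 pass the middle of its change? C8-C4 reaches half of its change at 55% of the stretch of the path in which the bonds change.

What has become of C8-C4 further along the stretch? 74% into the stretch of the path in which the bonds change, the electronic energy at B3LYP-D3(BJ)/def2-SVP in the gas phase stands at 7.0 kcal/mol below the minimum at the reactant end of the path; C8-C4 is 1.85 Å long (bond order 0.73). The point at 74% of that stretch is not the path's end: its energy stands 20.9 kcal/mol above the minimum at the product end of the path. The step as a whole has a reaction energy of -27.9 kcal/mol in electronic energy between the minima at the two ends of the path at B3LYP-D3(BJ)/def2-SVP in the gas phase.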